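`C[N:1](C(=O)c1cccc(C(F)(F)F)c1)[C@@H:4]1[CH2:3][CH2:2][CH2:6][C@H:7]([c:5]2nnc(-c3cnc4n3CCOC4)[nH]2)[CH2:8]1`

The amide on N1, the triazole on C7 and the fused rings beyond that triazole come through this step unchanged, and C4 and C7 keep their configurations. Look at the molecule: `C[N:1](C(=O)c1cccc(C(F)(F)F)c1)[C@@H:4]1[CH2:3][CH2:2][CH2:6][C@H:7]([c:5]2nnc(-c3cnc4n3CCOC4)[nH]2)[CH2:8]1`.

No bond forms or breaks: this is a cyclohexane ring leaving its chair. The moving part is the all-carbon ring C4-C3-C2-C6-C7-C8, and you follow it through its torsions. The neural network potential OrbMol v2 gave energies and geometries alike.

Now read the ring as you walk around it. C4 carries N1, an amide nitrogen that also holds a methyl group and a benzoyl group with a trifluoromethyl group at its meta position. C7 carries C5, a carbon of the triazole, and the triazole in turn bears an imidazole fused to a saturated ring that contains an oxygen. C8 is a methylene lying between the substituted carbons, bonded as C4-C8 and C8-C7. C3, C2 and C6 are methylenes with no substituent at all.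

The drawing fixes which face of the ring each group takes, yet it leaves the ring's shape open. Do N1 and C5 stand axial or equatorial? N1 on C4 is equatorial and C5 on C7 is equatorial in the starting chair. What shape does the ring reach at the end of the step? The ring starts as a chair and ends as a twist-boat. How deeply puckered is the ring along the way? The ring's puckering amplitude reads 0.65 Å at the top, against 0.61 Å in the chair and 0.81 Å in the twist-boat. The potential's training target was ωB97M-V/def2-TZVPD, which it reproduces approximately.

Now turn to the energies: how high is the top? All is gas phase and electronic energy, with the starting form as the zero. On its way up, the chair meets a barrier of 10.1 kcal/mol. Only one starting conformer was followed. And where does the step finish? The step ends 7.8 kcal/mol above its start. The twist-boat sits behind a barrier of 2.3 kcal/mol for the way back. You have reached the end of what this path covers. This is the first leg of a ring inversion; the way on to the other chair was not computed.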